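`[CH:4]#[N+:6][CH2-:9].CN(C)[CH:3]=[CH2:7]`

The dimethylamino group sits on C3 of `CN(C)[CH:3]=[CH2:7]`. It is the one substituent on the carbon-carbon double bond: C3 carries that group and one hydrogen, while its neighbour C7 is an unsubstituted methylene end. The other molecule, `[CH:4]#[N+:6][CH2-:9]`, bears hydrogen alone as substituent and is a chain of three heavy atoms, C4, N6 and C9. C4 is a terminal carbon with one hydrogen, triply bonded to N6 as drawn. N6 holds the formal positive charge, and C9, a methylene carbon singly bonded to N6, holds the formal negative charge. The ends of this chain are C4 and C9, and the ends of the double bond are C3 and C7.

The whole change is `[CH:4]#[N+:6][CH2-:9].CN(C)[CH:3]=[CH2:7]>>CN(C)[C@@H:3]1[CH2:9][N:6]=[CH:4][CH2:7]1`. Two bonds form: C4-C7 joins the terminal carbon of the chain to the methylene end of the double bond, and C9-C3 joins the methylene carbon of the chain to the carbon bearing the dimethylamino group. In the same step C7-C3 drops to a single bond.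

The product, `CN(C)[C@@H:3]1[CH2:9][N:6]=[CH:4][CH2:7]1`, is a five-membered ring of four carbons and one nitrogen, with no formal charges as drawn. Going round the ring from C3, the atoms run C9, N6, C4, C7 and back to C3. The dimethylamino group stays on C3, now a ring carbon with one hydrogen and a stereocentre as drawn. C9 and C7 are the ring neighbours of C3, and both are methylene groups. A double bond joins N6 and C4, and C4 keeps its one hydrogen. The dimethylamino group thus ends up outside the ring, and C9 stands between its carbon and N6.

As drawn, this reaction is a 1,3-dipolar cycloaddition of a nitrile ylide to an alkene; a card of that class is counted over 30 such reactions that we have computed ourselves, each with a path that joins its two ends; all of them are computed here along the path that bonds the substituted carbon of the alkene to the ylide carbon of the dipole, and pair a nitrile ylide with a 1,1-disubstituted alkene or a monosubstituted alkene. At ωB97M-V/def2-TZVP//B3LYP-D3(BJ)/def2-SVP in the gas phase, all energies are electronic; a barrier counts from the separated molecules. Eight of ten barriers of the card lie between -1.1 kcal/mol and 11.5 kcal/mol; the median is 5.5 kcal/mol. As an estimate for a member left out, the median of the others has a mean absolute error of 4.8 kcal/mol; for 17% of the members it lies within two kcal/mol. The card's estimate for this reaction, made without it, comes to 5.0 kcal/mol. Its calculated barrier is 12.6 kcal/mol. Against the card's middle eight tenths this barrier lies over the span's upper end. The estimate came out 7.6 kcal/mol too low, a miss larger than the card's mean error of 4.8 kcal/mol. At the saddle point, C4-C7: between 2.30 Å and 2.39 Å in eight of ten of the card's reactions, 2.34 Å by the card's estimate, 2.01 Å in the calculation; C9-C3: between 2.47 Å and 2.79 Å in eight of ten of the card's reactions, 2.57 Å by the card's estimate, 3.15 Å in the calculation. Judged by how far the bond changes have come, the transition state is early.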